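Exam question: for the step `C[C:8]#[N+:2][C-:3](CC#N)[CH:1]=[CH2:7]>>C[C:8]1=[N:2][C:3](CC#N)=[CH:1][CH2:7]1`, follow the path from the reactant end to the product end, and state where the transition state lies and how high the barrier stands.

Answer: at the reactant end of the path stands `C[C:8]#[N+:2][C-:3](CC#N)[CH:1]=[CH2:7]`, with every bond as drawn. C8 carries the methyl group and is triple-bonded to N2, which bears the formal positive charge. N2 is joined to C3, which bears the formal negative charge. C3 also carries the cyanomethyl group and is joined to C1, and C1 is double-bonded to the methylene end C7. These atoms make an open chain that runs from C8 to C7.

As drawn, from left to right, this step is a 1,5-electrocyclisation of a C-vinyl nitrile ylide.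

The drawn product is `C[C:8]1=[N:2][C:3](CC#N)=[CH:1][CH2:7]1`, which holds a five-membered ring and carries no formal charges. One bond forms: C8-C7 closes the ring. The drawing changes at other bonds as well. C8-N2 is triple in the reactant and double in the product. C3-C1 is single in the reactant and double in the product. C1-C7 is double in the reactant and drops to a single bond in the product. C3-N2 is drawn single on both sides, and the cyanomethyl group on C3 is drawn alike on both sides.

Energies and bond orders come next. Unless something else is named, an energy here is an electronic energy at B3LYP-D3(BJ)/def2-SVP in the gas phase, and a barrier is counted from the minimum at the reactant end of the path. Bond orders are Wiberg bond orders in the IAO basis and charges are IAO charges.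

The bond to look at along the path is C8-C7. 24% into the stretch of the path in which the bonds change, the electronic energy at B3LYP-D3(BJ)/def2-SVP in the gas phase stands at 11.2 kcal/mol above the minimum at the reactant end of the path; C8-C7 is 2.54 Å long (bond order 0.24).

Where does the transition state lie? The transition state comes at 33% of the stretch of the path in which the bonds change.

How high is the barrier? The calculation puts the step at an 11.7 kcal/mol barrier in electronic energy above the minimum at the reactant end of the path at B3LYP-D3(BJ)/def2-SVP in the gas phase. Beside it stands an 8.7 kcal/mol barrier in electronic energy above the minimum at the reactant end of the path at ωB97M-V/def2-TZVP//B3LYP-D3(BJ)/def2-SVP in the gas phase.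

Is this transition state early or late? Judged by how far the bond change has come at the transition state, 24% (under 40% early, over 60% late), the transition state is early; the per cent of the stretch says where it lies on the way, which is another measure. Along the path the bonds change in one stage.

How far along the stretch does C8-C7 have to go to reach the middle of its change? C8-C7 reaches half of its change at 52% of the stretch of the path in which the bonds change.

Then look at C8-C7. 73% into the stretch of the path in which the bonds change, the electronic energy at B3LYP-D3(BJ)/def2-SVP in the gas phase stands at 7.3 kcal/mol below the minimum at the reactant end of the path; C8-C7 is 1.97 Å long (bond order 0.79).

The point at 73% of that stretch is not the path's end: its energy stands 36.3 kcal/mol above the minimum at the product end of the path. The calculation gives a -43.6 kcal/mol reaction energy in electronic energy between the minima at the two ends of the path at B3LYP-D3(BJ)/def2-SVP in the gas phase. On the same geometries the more reliable ωB97M-V/def2-TZVP gives this step a reaction energy of -53.4 kcal/mol.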